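Start with the two amides as drawn. The amino member is `C/[CH:1]=[C:7](/C)[C:4](=[O:2])[NH:6]N` and the hydrogen member is `C/[CH:1]=[C:7](/C)[C:4](=[O:2])[NH2:6]`. In both, N6 sits on the carbonyl carbon C4, C4 is joined to C7, and C7 carries a methyl group and the double bond to C1. C1 bears a methyl group and one hydrogen. The step moves the nitrogen: N6-C1 forms, the bond from N6 to C4 breaks, and what remains at C4 is a ketene, as in `C/[CH:1]=[C:7](/C)[C:4](=[O:2])[NH:6]N>>C[C@@H:1]([C:7](C)=[C:4]=[O:2])[NH:6]N`. Four of the labelled atoms, C1, C7, C4 and N6, make up the ring at the transition state, and O2 lies outside it. The one change sits directly on N6, the atom that trades one bond for another: an amino group in one member, a hydrogen in the other.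

The forecaster reasoned that the lone pair of the attached nitrogen would push up the lone pair on N6 and make it a better nucleophile toward C1. It reasoned that the same neighbour should weaken the donation of N6 into the carbonyl group, so that the bond to C4 would stretch more easily. The forecaster thought that the amino hydrogens might also lean toward O2 and give some extra stabilisation. With the migrating atom and the ring unchanged, it expected a moderate effect in favour of the amino member.

For the energies, barriers are counted from the minimum at the reactant end of the path; unless something else is named they are given in electronic energy, in the gas phase, at ωB97M-V/def2-TZVP//B3LYP-D3(BJ)/def2-SVP. On the ordering of the two members, the blind forecast that the amino member would have the lower barrier holds: the barrier in electronic energy above the minimum at the reactant end of the path at ωB97M-V/def2-TZVP//B3LYP-D3(BJ)/def2-SVP in the gas phase for the amino member, 60.4 kcal/mol, is lower than that for the hydrogen member, 62.4 kcal/mol. The barrier in electronic energy above the minimum at the reactant end of the path at ωB97M-V/def2-TZVP//B3LYP-D3(BJ)/def2-SVP in the gas phase of the amino member lies 2.0 kcal/mol below that of the hydrogen member. The blind forecast of 3.0 kcal/mol for the gap by which the amino member would lie below the other, both barriers taken in electronic energy above the minimum at the reactant end of the path at ωB97M-V/def2-TZVP//B3LYP-D3(BJ)/def2-SVP in the gas phase, came out 1.0 kcal/mol too large, which counts as a hit.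

Now the two transition states, bond by bond; the bond orders are of Wiberg's kind, in the IAO basis, at B3LYP-D3(BJ)/def2-SVP. The changed group stands on N6, and the new bond comes up as the opening question. In the calculation, N6-C1 has covered 46% of the way to its product bond order at the transition state of the amino member, while N6-C1 has covered 51% of the way to its product bond order at the transition state of the hydrogen member. For the bond that N6 gives up, the share of its change in bond order that C4-N6 has made at the transition state of the hydrogen member, 30%, and the share of its change in bond order that N6-C4 has made at the transition state of the amino member, 30%, are about the same. Within the hydrogen member alone, at the transition state of the hydrogen member, N6-C1 is further along than C4-N6. Averaged over both bonds, the mean share of their change in bond order that the two forming and breaking bonds have made at the transition state of the hydrogen member, 41%, and that at the transition state of the amino member, 38%, are about the same. On where each saddle point lies along its path, the transition state of the amino member is early and the transition state of the hydrogen member is central. As to how evenly the bonds change, the synchronicity at the transition state of the hydrogen member, 0.75, and that at the transition state of the amino member, 0.79, are about the same. At the far end of the step, the reaction energy in electronic energy between the minima at the two ends of the path at ωB97M-V/def2-TZVP//B3LYP-D3(BJ)/def2-SVP in the gas phase for the hydrogen member, 22.7 kcal/mol, is higher than that for the amino member, 20.1 kcal/mol.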